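`COCC[C@:8]1([Cl:9])[N:5]=[N:2]1`

C8 carries a chlorine, Cl9, and a methoxyethyl chain, and its other two bonds go to N5 and N2. Those two nitrogens are joined to each other by a double bond, and neither bears a substituent of its own. The reaction as drawn, with labels on the reacting atoms: `COCC[C@:8]1([Cl:9])[N:5]=[N:2]1>>COCC[C:8][Cl:9].[N:5]#[N:2]`. As drawn, from left to right, this step is a loss of dinitrogen from a diazirine to a carbene.

The ring of the reactant has three atoms: C8, N5 and N2. C8 bears no hydrogen. Walking out along the chain from C8, there are two methylene groups, then the ether oxygen, then a methyl group. The oxygen therefore lies three bonds from C8 and sits on no reacting atom. The methylene group next to C8 is the one chain carbon bonded to it. No formal charge is drawn on any atom, in the reactant or in either product.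

One molecule goes in and two come out. Two bonds break: C8-N5 and C8-N2. Both are ring bonds and both start from the same carbon, so with both gone the ring is gone and the nitrogens have no link left to carbon. N5-N2 rises to a triple bond, and that pair leaves as dinitrogen, `N#N`. The carbon fragment is `COCC[C:8][Cl:9]`, where C8 now bears just two substituents, the chlorine and the chain. No bond inside the chain changes.

Barriers from the reactant at its lowest located minimum, in electronic energy, in the gas phase, on geometries optimised at B3LYP-D3(BJ)/def2-SVP. 34.1 kcal/mol at B3LYP-D3(BJ)/def2-SVP, 29.8 kcal/mol at B3LYP-D3(BJ)/def2-TZVP: this step's barrier moves by -4.3 kcal/mol between the two. Eight of ten of the 53 steps of its class computed alike show a move between -5.3 kcal/mol and -3.4 kcal/mol, with a median of -4.3 kcal/mol: this step lies inside that span. The barrier at B3LYP-D3(BJ)/def2-SVP with the class's median added came within 1.0 kcal/mol of the barrier at B3LYP-D3(BJ)/def2-TZVP in eight of ten or more of these steps: allow for as much on a next step of the class. For this step the sum is 29.8 kcal/mol and the barrier at B3LYP-D3(BJ)/def2-TZVP 29.8 kcal/mol: 0.0 kcal/mol apart, within the allowance; taken as it is, the barrier at B3LYP-D3(BJ)/def2-SVP misses that at B3LYP-D3(BJ)/def2-TZVP by 4.3 kcal/mol; this step is one of the 53 steps counted.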